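`N#Cc1ccc(/[CH:7]=[CH:1]/[CH2:6][O:8][C:9]#[N:3])cc1`

Question: how far along its path from reactant to product does the saddle point of this step lie, and where does that place the step among the others of its class?

The ring of atoms in which the bonds change is, at the saddle point, a ring of six reacting atoms, namely C7, C1, C6, O8, C9 and N3 of the reaction `N#Cc1ccc(/[CH:7]=[CH:1]/[CH2:6][O:8][C:9]#[N:3])cc1>>N#Cc1ccc([C@@H:7]([N:3]=[C:9]=[O:8])[CH:1]=[CH2:6])cc1`.

The reactant `[N:3]#[C:9][O:8][CH2:6]/[CH:1]=[CH:7]/c1ccc(C#N)cc1` is an allylic cyanate. Its three-carbon chain runs C7, C1, C6, with a double bond between C7 and C1. C6 is a methylene carbon and carries O8, O8 is joined to C9, and C9 is joined to N3 by a triple bond. The product `[CH2:6]=[CH:1][C@H:7]([N:3]=[C:9]=[O:8])c1ccc(C#N)cc1` is an allylic isocyanate. Its chain carries a double bond between C1 and C6, and N3 now sits on C7, in a linear-drawn unit of N3, C9 and O8 with two double bonds.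

As drawn, from left to right, this step is a [3,3]-sigmatropic rearrangement of an allylic cyanate or thiocyanate to an isocyanate or isothiocyanate.

The account of the step reads straight from these two structures. One bond forms and one bond breaks: N3-C7 forms, and O8-C6 breaks. The other four bonds of the ring change their order in the same step. C9-O8 rises to a double bond, and C6-C1 rises to a double bond. C1-C7 drops to a single bond, and N3-C9 goes from a triple bond to a double bond. The oxygen end of the cyanate group thus leaves C6, its nitrogen end arrives at C7, and the allyl unit ends with C6 as a terminal methylene carbon.

As for what the reacting atoms bear, C6 carries two hydrogens and C1 carries one. C7 carries one hydrogen and a benzene ring, and that ring has a cyano group para to C7. This aryl group is the one substituent on the allyl unit, and it stands on the carbon that receives N3. In the product C7 carries four different groups, namely hydrogen, the aryl ring, N3 and C1, and it is drawn as a stereocentre of one configuration.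

A bond's progress is the share made of its change in Wiberg bond order from end to end of the path; the energies, electronic, in the gas phase, at B3LYP-D3(BJ)/def2-SVP, count from the minimum at the reactant end of the path. The step has a barrier of 13.6 kcal/mol and a reaction energy of -26.2 kcal/mol. At the saddle point N3-C7 measures 2.48 Å (bond order 0.16) and O8-C6 measures 2.09 Å (bond order 0.30). At the saddle point the two forming and breaking bonds have come 40% of their way on the mean; its class, 162 steps computed alike, has a median of 38%, with eight of ten from 34% to 41%: this step lies at the upper edge of that span, within a point of its end. These steps split at their median reaction energy, -29.8 kcal/mol: the more downhill half has its saddle points at a median of 36%, the other half at 40%: in this class the bonds have come less far at the saddle points of the more downhill steps; this step is of the less downhill half. Its class beside two others computed alike, in the order of their median reaction energies; each gives that median and the median of how far the bonds have come at the saddle points: a 1,3-dipolar cycloaddition of a nitrone to an alkyne, 223 steps: -43.3 kcal/mol, 31%; this step's class, 162 steps: -29.8 kcal/mol, 38%; a loss of carbon monoxide from a furan-2,3-dione to an alpha-oxoketene, 158 steps: +18.8 kcal/mol, 69%. Within 4 points of the median of this step's class: there lie eight of ten or more of its steps, and so much a next step of the class has to allow for; less far the more downhill that next step is.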